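I start with what is drawn. The first molecule is `CS(=O)(=O)[N:1]=[N+:6]=[N-:2]`. N1 carries the methanesulfonyl group. N6 sits in the middle of the chain of three nitrogens and bears the formal plus charge. N2 is the open end of that chain, with the formal minus charge and no substituent. The second molecule is `CS[C:8]#[CH:3]`. Its triple bond joins C8 and C3. C8 carries the methylthio group through sulfur. C3 carries only a hydrogen. Each molecule thus brings one substituted reacting atom and one bare one.

Two pairings exist, and I write both down. One is `CS(=O)(=O)[N:1]=[N+:6]=[N-:2].CS[C:8]#[CH:3]>>CS[c:8]1[n:2][n:6][n:1](S(C)(=O)=O)[cH:3]1`. Here N1-C3 forms and N2-C8 forms. That is the substituted carbon at terminal nitrogen path, and it ends in `CSc1cn(S(C)(=O)=O)nn1`. The other is `CS(=O)(=O)[N:1]=[N+:6]=[N-:2].CS[C:8]#[CH:3]>>CS[c:8]1[n:1](S(C)(=O)=O)[n:6][n:2][cH:3]1`. Here N1-C8 forms and N2-C3 forms. That is the substituted carbon at substituted nitrogen path, and it ends in `CS[c:8]1[cH:3][n:2][n:6][n:1]1S(C)(=O)=O`. Each product is a five-membered ring. One ring has N1 bonded to C3, with the methylthio group on C8 next to N2. The other ring has N1 bonded to C8, and there the sulfonyl and methylthio groups stand on neighbouring ring atoms.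

Now the expectation from the structures. The forecaster reasoned that the filled frontier orbital of the alkyne would meet the empty frontier orbital of the azide. It reasoned that the sulfur lone pair would push density onto C3. The forecaster expected that the filled orbital would be largest at C3. It thought that the empty orbital would be largest at N2 and that N1 would be deactivated by the sulfonyl group. The forecaster reasoned that N2 would join C3 and that N1 would close onto C8. The forecaster expected that the substituted carbon at substituted nitrogen path would have the lower barrier.

Unless something else is named, barriers are counted from the separated molecules and given in electronic energy, in the gas phase, at ωB97M-V/def2-TZVP//B3LYP-D3(BJ)/def2-SVP. On the two barriers, the blind forecast that the substituted carbon at substituted nitrogen path would have the lower barrier does not hold: the barrier in electronic energy above the separated molecules at ωB97M-V/def2-TZVP//B3LYP-D3(BJ)/def2-SVP in the gas phase on the substituted carbon at substituted nitrogen path, 18.2 kcal/mol, and that on the substituted carbon at terminal nitrogen path, 18.8 kcal/mol, are about the same.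

I leave the energies and go to the saddle points. The bond orders are of Wiberg's kind, in the IAO basis and the charges are IAO charges, at B3LYP-D3(BJ)/def2-SVP. I take the substituted carbon at terminal nitrogen path. The optimised structure shows 2.13 Å for N1-C3 and 2.25 Å for N2-C8 at the transition state of the substituted carbon at terminal nitrogen path. How far along is each bond? N1-C3 and N2-C8 are about equally far along at the transition state of the substituted carbon at terminal nitrogen path. I commit to that and turn to the substituted carbon at substituted nitrogen path. There the calculation has 2.59 Å for N1-C8 and 1.96 Å for N2-C3 at the transition state of the substituted carbon at substituted nitrogen path. How do these two bonds compare? At the transition state of the substituted carbon at substituted nitrogen path, N1-C8 is less advanced than N2-C3. And where do the saddle points sit along the paths? The transition state is early in both paths.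

Now the two ends of the azide, path against path. The charge on N1 at the transition state of the substituted carbon at substituted nitrogen path, -0.53 e, is more negative than that at the transition state of the substituted carbon at terminal nitrogen path, -0.45 e. The charge on N2 at the transition state of the substituted carbon at terminal nitrogen path, -0.09 e, is more positive than that at the transition state of the substituted carbon at substituted nitrogen path, -0.12 e. The alkyne carbons come next. One saddle point has C8 with a charge of -0.16 e at the transition state of the substituted carbon at substituted nitrogen path and C3 with a charge of -0.19 e. The other has C3 with a charge of -0.20 e at the transition state of the substituted carbon at terminal nitrogen path and C8 with a charge of -0.22 e.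

How far apart are the two barriers? The barrier in electronic energy above the separated molecules at ωB97M-V/def2-TZVP//B3LYP-D3(BJ)/def2-SVP in the gas phase of the substituted carbon at terminal nitrogen path and that of the substituted carbon at substituted nitrogen path lie 0.6 kcal/mol apart, which counts as about the same. I write down the plain result: the substituted carbon at substituted nitrogen path and the substituted carbon at terminal nitrogen path lie too close to name a winner. Now the two products against each other. The reaction energy in electronic energy between the separate, relaxed molecules of the two sides at ωB97M-V/def2-TZVP//B3LYP-D3(BJ)/def2-SVP in the gas phase on the substituted carbon at terminal nitrogen path, -65.1 kcal/mol, is lower than that on the substituted carbon at substituted nitrogen path, -63.3 kcal/mol. One last pair of barriers remains. The barrier in electronic energy above the separated molecules at B3LYP-D3(BJ)/def2-SVP in the gas phase on the substituted carbon at substituted nitrogen path, 9.0 kcal/mol, is lower than that on the substituted carbon at terminal nitrogen path, 12.9 kcal/mol.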